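`c1ccc([CH2:2][C:5][Cl:4])nc1`

Start with the drawing, the way I would at the bench before trusting any computed figure. C5 carries a chlorine, Cl4, and has one other neighbour, C2, so C5 has two bonds as drawn. C2 holds two hydrogens, one of them H2, and it is joined to a pyridine ring at the carbon next to the ring nitrogen. That ring and the chlorine are the two groups to keep in view. The whole change is `c1ccc([CH2:2][C:5][Cl:4])nc1>>c1ccc(/[CH:2]=[CH:5]\[Cl:4])nc1`. As drawn, from left to right, this step is a 1,2-shift of hydrogen in a singlet carbene.

Laying the two sides against each other, H2-C5 forms, H2-C2 breaks, and C2-C5 rises to a double bond. Cl4 stays on C5, and the ring stays as drawn.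

Before I quote one figure for this move, I want to know what that figure is. How high is the climb for H2 on its way from C2 to C5? What kind of energy is it, and counted from where? Does it stay put when the same structures go to other methods? And where does the step land?

One saddle point can be quoted with several figures, all correct. Unless something else is named, barriers are counted from the reactant at its lowest located minimum and given in electronic energy, in the gas phase, at ωB97M-V/def2-TZVP//B3LYP-D3(BJ)/def2-SVP. On that footing, the move of H2 from C2 to C5 has a barrier that comes to 10.7 kcal/mol above the reactant at its lowest located minimum, in electronic energy at ωB97M-V/def2-TZVP//B3LYP-D3(BJ)/def2-SVP in the gas phase.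

Now the method itself, with the structures left alone. Keeping the structures of the saddle point and of the minima on both sides as B3LYP-D3(BJ)/def2-SVP gave them, the barrier in electronic energy above the reactant at its lowest located minimum in the gas phase is 9.8 kcal/mol at B3LYP-D3(BJ)/def2-SVP, 10.2 kcal/mol at M06-2X/6-31G(d), 9.6 kcal/mol at M06-2X/def2-TZVP, 10.7 kcal/mol at ωB97X-D/def2-TZVP and 10.7 kcal/mol at ωB97M-V/def2-TZVP. Each of these can also be set against the method that made the structures. The first pair is this: going from B3LYP-D3(BJ)/def2-SVP to M06-2X/6-31G(d)//B3LYP-D3(BJ)/def2-SVP, in electronic energy in the gas phase, moves the barrier, counted from the reactant at its lowest located minimum, by 0.4 kcal/mol: the two values count as about the same. A second pair is built the same way: going from B3LYP-D3(BJ)/def2-SVP to M06-2X/def2-TZVP//B3LYP-D3(BJ)/def2-SVP, in electronic energy in the gas phase, moves the barrier, counted from the reactant at its lowest located minimum, by 0.2 kcal/mol: the two values count as about the same. Another pair remains: going from B3LYP-D3(BJ)/def2-SVP to ωB97X-D/def2-TZVP//B3LYP-D3(BJ)/def2-SVP, in electronic energy in the gas phase, moves the barrier, counted from the reactant at its lowest located minimum, by 0.9 kcal/mol: the two values count as about the same.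

The step ends at `[Cl:4]/[CH:5]=[CH:2]\c1ccccn1`, with the former H2 on C5 and a double bond between C2 and C5. The calculation finds a -64.2 kcal/mol reaction energy between the minima at the two ends of the path, in electronic energy at B3LYP-D3(BJ)/def2-SVP in the gas phase. The step shows a -58.9 kcal/mol reaction energy between the minima at the two ends of the path, in electronic energy at ωB97M-V/def2-TZVP//B3LYP-D3(BJ)/def2-SVP in the gas phase.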